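I look at the structures: `CC(=O)[C:9]1=[CH:5][C@@H:6](c2ccccc2)[N:4]=[N:8][CH2:7]1>>CC(=O)[C:9](/[CH:5]=[CH:6]\c1ccccc1)=[CH2:7].[N:4]#[N:8]`. As drawn, from left to right, this step is a retro-Diels-Alder loss of dinitrogen from a 3,6-dihydropyridazine to a diene. The forecaster pictured the ring falling apart as both carbon-nitrogen single bonds broke. I read the drawing before going further. The reactant is a six-membered ring. C9 carries the acetyl group. C6 carries the phenyl group. C7 is a bare methylene. N4 and N8 are joined by a double bond, and C9 and C5 are joined by another. C6-N4 and C7-N8 break. C6-C5 rises to a double bond, and so does C9-C7. C5-C9 drops to a single bond. N4 and N8 leave as dinitrogen, their double bond rising to a triple bond.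

The forecaster reasoned that the step should release a great deal of energy, since dinitrogen forms and the diene gains conjugation with the phenyl and acetyl groups. The forecaster concluded that the transition state should come early. The forecaster judged the two breaking bonds to be unequal. Stretching C6-N4 should build benzylic, allylic character, and the phenyl ring and the C5-C9 alkene should delocalize it. C7 would gain only allylic stabilization through C9 and, the forecaster mistakenly thought, through the acetyl group, which in fact sits on the middle carbon of that allyl unit and cannot delocalize a radical at C7. C6-N4 was expected to be the longer bond at the transition state, and C7-N8 was expected to trail it. The phenyl and acetyl groups should both lower the barrier by stabilizing a partly broken, radical-like transition state. The forecaster reasoned from an unsubstituted parent ring and would subtract something for the conjugating groups.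

I have those expectations written down. Now I go to the calculation, one item at a time. I start with the saddle point itself, which comes with a single imaginary frequency of 393i cm-1. The path runs in one stage.

I take the phenyl side now. The optimised reactant has C6-N4 measuring 1.53 Å at the reactant end of the path, and the saddle point has C6-N4 measuring 1.99 Å at the transition state. The forecast of 2.20 Å for C6-N4 is 0.21 Å longer than the calculated value.

I move to the methylene side. Here the reactant has C7-N8 measuring 1.50 Å at the reactant end of the path, and the saddle point has C7-N8 measuring 1.67 Å at the transition state. The forecast of 1.95 Å for C7-N8 is 0.28 Å longer than the calculated value.

I want a second measure beside the lengths. By bond order is meant the Wiberg bond order in the IAO basis, by charge the IAO charge, at B3LYP-D3(BJ)/def2-SVP. The saddle point carries a C6-N4 bond order of 0.48 at the transition state and a C7-N8 bond order of 0.71. Around the ring I find a C6-C5 bond order of 1.29, a C9-C7 bond order of 1.16 and a C5-C9 bond order of 1.52. The nitrogen pair stands at an N8-N4 bond order of 2.33.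

I put each breaking bond on its own scale. C6-N4 has made 47% of its change in bond order. C7-N8 has made 25% of its change in bond order. On average the two breaking bonds stand at 36% of their change in bond order. The two are tied by a synchronicity of 0.70 at the transition state. I check the motion across the saddle point as well. Of the stretching of the two breaking bonds in the imaginary mode, C6-N4 makes up 59%. With that I can place the saddle point on the path. The blind forecast that the transition state would be early holds: this is an early transition state.

The energy is what remains, and I fix its terms. What follows is electronic energy at ωB97M-V/def2-TZVP on geometries from B3LYP-D3(BJ)/def2-SVP in the gas phase wherever nothing else is named, with each barrier counted from the minimum at the reactant end of the path. The step as a whole carries a reaction energy of -37.2 kcal/mol in electronic energy between the minima at the two ends of the path at ωB97M-V/def2-TZVP//B3LYP-D3(BJ)/def2-SVP in the gas phase. For the climb to the saddle point, the calculation gives a 12.1 kcal/mol barrier in electronic energy above the minimum at the reactant end of the path at ωB97M-V/def2-TZVP//B3LYP-D3(BJ)/def2-SVP in the gas phase. The blind forecast of 33.0 kcal/mol for the barrier in electronic energy above the minimum at the reactant end of the path at ωB97M-V/def2-TZVP//B3LYP-D3(BJ)/def2-SVP in the gas phase lies 20.9 kcal/mol over the calculated value.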